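The forecaster thought first of two hydrogens leaving in a single motion and pairing up as a hydrogen molecule. The starting compound is `N/C(O)=C(\N)CO`, written with labels as `N/[C:2]([OH:4])=[C:7](\N)[CH2:8]O`. H4 sits on the enol oxygen O4, which is bonded to C2. H8 sits on the saturated carbon C8, which also carries a hydroxyl group. C7 links C2 and C8, and each of C2 and C7 bears an amino group. The products are `N[C:2](=[O:4])/[C:7](N)=[CH:8]/O` and `[H][H]`. Going from one drawing to the other, O4-H4 breaks, C8-H8 breaks and H4-H8 forms. In the drawn structures C2-C7 drops to a single bond, C8-C7 rises to a double bond and C2-O4 rises to a double bond, so the enol end becomes an amide carbonyl and the carbinol end becomes an enol.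

The forecaster pictured O4, C2, C7, C8, H8 and H4 closing into a ring as the hydrogens come off. It reasoned that the amino groups would help C2 take on carbonyl character. It thought that the hydroxyl group on C8 would ease the loss of H8. Even so, the forecaster argued that giving up two bonds to hydrogen while getting back only one should cost a great deal, and it expected the price to be steeper still in an open chain that offers no special reward for losing hydrogen. On the geometry, the forecaster expected the new bond between the hydrogens to be stretched beyond that of free hydrogen yet already partly made. It expected the bond from oxygen to hydrogen to be clearly stretched. For the position of the saddle point along the path, the forecaster guessed central.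

Now to the computed structures, starting with the hydrogens themselves. In the starting minimum the calculation has O4-H4 at 0.97 Å at the reactant end of the path and C8-H8 at 1.11 Å. At the saddle point the reacting atoms form a ring of six atoms, and the path runs in one stage. The optimised saddle point has H4-H8 at 1.00 Å at the transition state, to be set beside H4-H8 at 0.76 Å at the product end of the path. On this distance, the blind forecast of 1.05 Å for H4-H8 at the transition state was 0.05 Å too long, which counts as a hit. The bond to oxygen appears there as O4-H4 at 1.26 Å. The forecast of 1.30 Å for O4-H4 was 0.04 Å too long, which counts as a hit. The third bond of the set shows up as C8-H8 at 1.61 Å.

How far has each bond come at that point? A word on terms: by bond order is meant the Wiberg bond order in the IAO basis, by charge the IAO charge, at B3LYP-D3(BJ)/def2-SVP. Among the bonds to hydrogen, H4-H8 has made 44% of its change in bond order at the transition state, while C8-H8 has made 61% of its change in bond order and O4-H4 has made 52% of its change in bond order. For the two bonds being given up, the bond order of C8-H8 at the transition state, 0.37, and that of O4-H4, 0.41, are about the same. The carbon and oxygen frame at the same point has C2-C7 with a bond order of 1.34 at the transition state, C8-C7 with a bond order of 1.23 and C2-O4 with a bond order of 1.32. Over the set, the three forming and breaking bonds have made 52% of their change in bond order on average. As to where the saddle point lies, the blind forecast that the transition state would be central holds: the saddle point is central.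

The charges tell where the electrons sit on the departing pair. H8 goes from a charge of 0.10 e on H8 at the reactant end of the path to a charge of -0.12 e on H8 at the transition state. H4 goes from a charge of 0.36 e on H4 at the reactant end of the path to a charge of 0.20 e on H4 at the transition state.

What remains is the energy. For all that comes next, the level is ωB97M-V/def2-TZVP//B3LYP-D3(BJ)/def2-SVP in the gas phase and the energies are given in electronic energy, unless something else is named; a barrier is counted from the minimum at the reactant end of the path. The two ends of the path are separated by a -0.3 kcal/mol reaction energy in electronic energy between the minima at the two ends of the path at ωB97M-V/def2-TZVP//B3LYP-D3(BJ)/def2-SVP in the gas phase. Other functionals on the same geometries return a barrier of 32.0 kcal/mol in electronic energy above the minimum at the reactant end of the path at B3LYP-D3(BJ)/def2-SVP in the gas phase and a barrier of 42.4 kcal/mol in electronic energy above the minimum at the reactant end of the path at M06-2X/def2-TZVP//B3LYP-D3(BJ)/def2-SVP in the gas phase. The climb to the six-membered saddle point comes out as a barrier of 40.4 kcal/mol in electronic energy above the minimum at the reactant end of the path at ωB97M-V/def2-TZVP//B3LYP-D3(BJ)/def2-SVP in the gas phase. Against that figure, the blind forecast of 58.0 kcal/mol for the barrier in electronic energy above the minimum at the reactant end of the path at ωB97M-V/def2-TZVP//B3LYP-D3(BJ)/def2-SVP in the gas phase was 17.6 kcal/mol too high.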